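`Cl[C:9]#[N+:5][N-:2]c1ccccc1.Clc1ccc([C:3]#[CH:6])cc1`

The ring to watch has five atoms, with C9, N5 and N2 from one molecule and C3 and C6 from the other: `Cl[C:9]#[N+:5][N-:2]c1ccccc1.Clc1ccc([C:3]#[CH:6])cc1>>Clc1ccc(-[c:3]2[n:2](-c3ccccc3)[n:5][c:9](Cl)[cH:6]2)cc1`. One partner is a nitrile imine, built on the chain of C9, N5 and N2. C9 carries a chlorine and is drawn with a triple bond to N5. N5 has the formal positive charge and no group of its own. N2 has the formal negative charge and carries a plain phenyl group. The other partner is a terminal alkyne: C3 and C6 share a triple bond, C6 carries a hydrogen, and C3 carries a phenyl ring with a chlorine para to the alkyne. Two new bonds close the ring. C9-C6 forms between the chlorine-bearing carbon of the nitrile imine and the hydrogen-bearing carbon of the alkyne, and N2-C3 forms between the phenyl-bearing nitrogen and the aryl-bearing carbon. The product is built around this new ring of two adjacent nitrogens and three carbons, and the drawn triple bonds C9-N5 and C6-C3 now stand in it as ring bonds.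

This reaction's class has a card (the numbers of one class's reactions, counted together), which rests on 31 reactions of our own computing; each is, as drawn, a 1,3-dipolar cycloaddition of a nitrile imine to an alkyne; these reactions all pair a nitrile imine with a terminal alkyne; for each the path counted is the one that bonds the substituted carbon of the alkyne to the nitrogen end of the dipole; they have 17 to 23 non-hydrogen atoms in all. The level is ωB97M-V/def2-TZVP//B3LYP-D3(BJ)/def2-SVP in the gas phase, the energies are electronic, and a barrier counts from the separated molecules. The card's barriers: median 3.2 kcal/mol; eight in ten from 1.7 kcal/mol to 7.0 kcal/mol. With each member left out in turn, the median of the others misses its barrier by 2.1 kcal/mol on the mean and comes within two kcal/mol for 55% of them. Estimated from the other members alone, this reaction's barrier is 3.5 kcal/mol. For this reaction the calculation gives a barrier of 2.7 kcal/mol. Of the card's barriers eight in ten fill a range, and this one lies inside it. By 0.8 kcal/mol the estimate is too high: a miss smaller than the card's mean error, 2.1 kcal/mol. At the saddle point, for C9-C6 the card's middle eight tenths run from 2.26 Å to 2.34 Å, the card's estimate is 2.30 Å, the calculated length 2.30 Å; for N2-C3 the card's middle eight tenths run from 2.55 Å to 2.81 Å, the card's estimate is 2.67 Å, the calculated length 2.81 Å.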